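How high is the barrier of the step `C/[CH:9]=[C:3](\N)[NH:7][C:1](=O)O>>[H]/[N:7]=[C:3](\N)[C@@H:9](C)[C:1](=O)O`, and what should I allow for on a next step of its kind?

Start with the bonds: C1-C9 has to be made and N7-C1 has to be broken. By its class are meant the steps of two public data sets, computed anew, that share its pattern of bonds formed, broken and changed in order between the same elements.

Now look at what sits at each reacting atom in the reactant, a carbamic acid substituted on nitrogen. C1 is the carboxyl carbon: it carries a doubly bonded oxygen and a hydroxyl group, and its remaining bond goes to N7. N7 carries one hydrogen and links C1 to C3. C3 is an alkene carbon with three neighbours: N7, an amino group and C9, to which it is joined by a double bond. C9 carries one hydrogen and a methyl group. The reacting atoms therefore run in a chain C1, N7, C3, C9, and the new bond joins the two ends of that chain.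

The carboxyl group shifts from N7 to C9 as one unit, and its two oxygens take part in no bond change. In the same step, N7-C3 rises to a double bond and C3-C9 drops to a single bond. At the saddle point, C1, N7, C3 and C9 form a ring of four atoms.

The product is an amidine carrying a carboxyl group: C3 now bears the amino group and a double bond to N7, which keeps its hydrogen, and C9 now bears four different substituents and is drawn as a stereocentre.

Electronic energies in the gas phase, barriers from the minimum at the reactant end of the path; both levels on geometries from B3LYP-D3(BJ)/def2-SVP. At M06-2X/def2-TZVP this step's barrier is 52.0 kcal/mol, at ωB97M-V/def2-TZVP 50.4 kcal/mol: a move by -1.6 kcal/mol. Among the 196 steps of its class computed alike the median move is -1.6 kcal/mol; between -2.2 kcal/mol and 0.0 kcal/mol lie eight of ten: this step lies inside that span. What to allow for on a next step of this class computed alike: 1.6 kcal/mol around the barrier at M06-2X/def2-TZVP with the class's median added, as in eight of ten or more of these steps. For this step too the sum came within the allowance: 50.4 kcal/mol, 0.0 kcal/mol from its barrier at ωB97M-V/def2-TZVP; without the median added the miss is 1.6 kcal/mol; this step is one of the 196 steps counted.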